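Start with what you can read off the drawing. Here is the dimethylcarbamoyl member as a reaction: `CO[C:5](=[CH2:4])[O:8][CH2:1][C:6](C(=O)N(C)C)=[CH2:2]>>CO[C:5]([CH2:4][CH2:2][C:6](C(=O)N(C)C)=[CH2:1])=[O:8]`. What sits on the reacting atoms? C5 carries a methoxy group, O8 and, by a double bond, the methylene end C4. O8 leads on to the methylene C1, C1 is bonded to C6, and C6 is joined by a double bond to the methylene end C2. The second member is `CCC(=O)[C:6]([CH2:1][O:8][C:5](OC)=[CH2:4])=[CH2:2]`, and you can check atom by atom that one thing differs: the group on C6, dimethylcarbamoyl in one, propanoyl in the other.

Where does that group sit relative to the bonds that change? C4-C2 forms and O8-C1 breaks. C5-O8 rises to a double bond and C4-C5 drops to a single bond. C1-C6 rises to a double bond and C6-C2 drops to a single bond. C6 stands in neither the forming nor the breaking bond, but it is next to C1 and C2, the atoms that do. The reacting atoms form a ring of six atoms at the transition state, and C6 is one of them.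

What should a change at C6 do? The forecaster pictured C4 as the electron-rich end of the system. It reasoned that C2 would behave as the acceptor end, conjugated with the carbonyl on C6. The forecaster argued that a better acceptor carbonyl would help the forming bond C4-C2. It thought a ketone carbonyl should be a better acceptor than an amide carbonyl, because the nitrogen lone pair would feed electron density into the amide carbonyl. The forecaster concluded that the propanoyl member would have the lower barrier, and it guessed a size for the gap.

Energies are given in electronic energy at ωB97M-V/def2-TZVP//B3LYP-D3(BJ)/def2-SVP in the gas phase, unless something else is named, and a barrier is counted from the reactant at its lowest located minimum. Each member's transition state is a boat; the chair paths are not compared here. The blind forecast that the propanoyl member would have the lower barrier holds: the barrier in electronic energy above the reactant at its lowest located minimum at ωB97M-V/def2-TZVP//B3LYP-D3(BJ)/def2-SVP in the gas phase for the propanoyl member, 22.3 kcal/mol, is lower than that for the dimethylcarbamoyl member, 24.3 kcal/mol. In the calculation, the barrier in electronic energy above the reactant at its lowest located minimum at ωB97M-V/def2-TZVP//B3LYP-D3(BJ)/def2-SVP in the gas phase of the propanoyl member lies 2.0 kcal/mol below that of the dimethylcarbamoyl member. On the size of the gap, the blind forecast of 2.0 kcal/mol for the gap by which the propanoyl member would lie below the other, both barriers taken in electronic energy above the reactant at its lowest located minimum at ωB97M-V/def2-TZVP//B3LYP-D3(BJ)/def2-SVP in the gas phase, came out exactly right, which counts as a hit.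

Now look at each transition state. Where do the forming and the breaking bond stand? For the progress of each bond, note that by bond order is meant the Wiberg bond order in the IAO basis, at B3LYP-D3(BJ)/def2-SVP. C4-C2 and O8-C1 are about equally far along at the transition state of the dimethylcarbamoyl member, and C4-C2 and O8-C1 are about equally far along at the transition state of the propanoyl member. On the position along the path, the transition state is early in both members. Set side by side, the two members are about the same in the C4-C2 distance, the O8-C1 distance, the mean share of their change in bond order that the two forming and breaking bonds have made and the synchronicity, all at the transition state.

Where does the step end? For the computed end of the step, the reaction energy in electronic energy between the separate, relaxed molecules of the two sides at ωB97M-V/def2-TZVP//B3LYP-D3(BJ)/def2-SVP in the gas phase for the propanoyl member, -37.5 kcal/mol, is higher than that for the dimethylcarbamoyl member, -39.1 kcal/mol. Last, here is a second pair of barriers for you to set beside the first: the barrier in electronic energy above the reactant at its lowest located minimum at B3LYP-D3(BJ)/def2-SVP in the gas phase for the dimethylcarbamoyl member, 18.5 kcal/mol, is higher than that for the propanoyl member, 16.8 kcal/mol.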